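Reading the reactant `NC[C:9](=O)[C:3](=[O:7])[NH:1]O` along its chain: an amino group sits on a methylene carbon, and that methylene sits on C9, a ketone carbon with its own doubly bonded oxygen. C9 is bonded directly to C3, the carbon of a second carbonyl group, whose oxygen is O7. C3 is also bonded to N1, an amide nitrogen that bears one hydrogen and a hydroxy group. So the two carbonyl carbons stand side by side, and N1 has a bond to C3 and none to C9. The step as drawn is `NC[C:9](=O)[C:3](=[O:7])[NH:1]O>>[O+:7]#[C-:3].NC[C:9](=O)[NH:1]O`. Steps of two public data sets, computed anew, with the same pattern of forming, breaking and order-changing bonds between the same elements make up its class.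

The carbonyl unit of C3 and O7 comes out of the chain as carbon monoxide, `[C-:3]#[O+:7]`. Two bonds break to release it: C9-C3 breaks, and N1-C3 breaks. One bond forms: N1-C9, which joins the two atoms that flanked C3. C3-O7 is drawn as a double bond in the reactant and as a triple bond in carbon monoxide, where C3 carries a formal negative charge and O7 a formal positive charge. At the saddle point, N1, C3 and C9 form a three-membered ring, and C3-O7 lies outside that ring. The other product, `NC[C:9](=O)[NH:1]O`, is an amide whose new bond runs from the carbonyl carbon C9 to N1. C9 now bears its oxygen, the methylene and N1, while N1 bears C9, its hydrogen and its hydroxy group. No hydrogen changes its place in the drawn structures.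

Gas phase, electronic energies, barriers from the minimum at the reactant end of the path; the geometries come from B3LYP-D3(BJ)/def2-SVP. From B3LYP/def2-SVP to B3LYP-D3(BJ)/def2-SVP this step's barrier goes from 59.5 kcal/mol to 59.2 kcal/mol: by -0.3 kcal/mol. Among the 58 steps of its class computed alike the median move is -0.6 kcal/mol; between -1.3 kcal/mol and -0.1 kcal/mol lie eight of ten: this step lies inside that span. What to allow for on a next step of this class computed alike: 0.7 kcal/mol around the barrier at B3LYP/def2-SVP with the class's median added, as in eight of ten or more of these steps. This step's own sum, 58.9 kcal/mol, misses its barrier at B3LYP-D3(BJ)/def2-SVP by 0.3 kcal/mol: within the allowance; without the median added the miss is 0.3 kcal/mol; this step is itself among the 58 steps counted.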